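`[H]/N=C(\[CH:2]=[O:4])[CH:9](C)[C:5](=O)[OH:1]`

Read off the drawing, the reacting carbons C2 and C9 stand on either side of an imine carbon whose nitrogen bears one hydrogen, and the step runs `[H]/N=C(\[CH:2]=[O:4])[CH:9](C)[C:5](=O)[OH:1]>>[H]/N=C1\[CH:2]([OH:4])[CH:9]1C.O=[C:5]=[O:1]`. The steps classed with this one are steps that start from one molecule, taken from two public data sets and computed anew; they share one pattern of bonds with it: a carbon-carbon bond forms, a hydrogen-oxygen bond forms, a carbon-carbon bond breaks, a hydrogen-oxygen bond breaks, a carbon-oxygen single bond becomes a double bond and a carbon-oxygen double bond becomes a single bond. In the steps of one class the same bonds change and the same ones share an atom; the members have at most 10 non-hydrogen atoms. The reactant is one open-chain molecule with three functional groups: an aldehyde, an imine and a carboxylic acid. C2 is the aldehyde carbon, bearing one hydrogen and the double-bonded O4. C9 carries a methyl group and one hydrogen, and it links the imine carbon to the carboxyl carbon C5. C5 bears a doubly bonded oxygen and the hydroxyl oxygen O1, which holds H1. H1 passes from O1 to O4: O1-H1 breaks and O4-H1 forms. On the carbon skeleton, C9-C5 breaks and C9-C2 forms. C5-O1 rises to a double bond, and C2-O4 drops to a single bond. At the saddle point the reacting atoms C9, C2, O4, H1, O1 and C5 form a ring of six atoms. The new ring of the organic product has three carbons, C2, C9 and the imine carbon, with a hydroxyl group on C2; C5 departs as carbon dioxide. Gas phase, electronic energies, barriers from the minimum at the reactant end of the path; the geometries come from B3LYP-D3(BJ)/def2-SVP. At B3LYP-D3(BJ)/def2-SVP this step's barrier is 60.1 kcal/mol, at ωB97M-V/def2-TZVP 63.9 kcal/mol: a move by +3.8 kcal/mol. Its class, 178 steps computed alike, has a median of +4.3 kcal/mol for that change, with eight of ten from +1.9 kcal/mol to +7.0 kcal/mol: this step lies inside that span. A next step of this class computed alike: its barrier at B3LYP-D3(BJ)/def2-SVP plus the class's median, give or take 2.7 kcal/mol, is what to expect at ωB97M-V/def2-TZVP: it held in eight of ten or more of these steps. With nothing added this step's barrier at B3LYP-D3(BJ)/def2-SVP lies 3.8 kcal/mol from the one at ωB97M-V/def2-TZVP; the class's median brings it to 64.4 kcal/mol, which is 0.5 kcal/mol off: within the allowance. This step is one of the 178 steps counted.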